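Let's begin with what the forecaster had on the desk, and what it lacked. It saw the drawn structures, the bonds that change, the level, the medium and the questions asked. It saw no number from the calculation. You are in the same seat for the moment, so look at the reaction as drawn: `C[N-:2][N+:1]#[C:5]c1ccc([N+](=O)[O-])cc1.CC(=O)[C:6]#[CH:8]>>CC(=O)[c:6]1[c:5](-c2ccc([N+](=O)[O-])cc2)[n:1][n:2](C)[cH:8]1`.

As drawn, from left to right, this step is a 1,3-dipolar cycloaddition of a nitrile imine to an alkyne.

Partner A is `C[N-:2][N+:1]#[C:5]c1ccc([N+](=O)[O-])cc1`, which bears N1, N2 and C5, and partner B is `[CH:8]#[C:6]C(C)=O`, which bears C6 and C8.

What can you read off directly? In partner A, N2 carries a methyl group and a formal negative charge. N1 carries a formal positive charge and a triple bond to C5, and C5 bears the nitrophenyl ring. In partner B, a triple bond joins C6 and C8. C6 bears the acetyl group, and C8 bears a hydrogen. Two bonds form, C5-C6 and N2-C8. The product carries a five-membered ring with two neighbouring nitrogens.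

So what did the forecaster make of this? It reasoned that N2 would be the nucleophilic end of partner A and that C5 would be the electrophilic end. It argued that the acetyl group would pull density from C6 and leave C8 open to nucleophilic attack. The forecaster concluded that N2-C8 should be the shorter contact at the saddle point and that C5-C6 should be the longer one.

And the barrier? The forecaster reasoned that the nitrophenyl group would blunt the nucleophilicity of partner A a little, and that the acetyl group would compensate. It judged that the main cost in free energy would be entropic, since two molecules would combine into one tight arrangement. The position of the saddle point came from the overall energetics. The forecaster reasoned that making the ring from a high-energy starting molecule should release a great deal of energy, so the saddle point should be early, with both new bonds still long.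

Now let's open the calculation. The level is B3LYP-D3(BJ)/def2-TZVP//B3LYP-D3(BJ)/def2-SVP in the gas phase and the energies are given in free energy (low modes after Grimme, 1 atm), unless something else is named; a barrier is counted from the separated molecules. How high is the climb? The calculation gives a 15.1 kcal/mol barrier in free energy (low modes after Grimme, 1 atm) above the separated molecules at B3LYP-D3(BJ)/def2-TZVP//B3LYP-D3(BJ)/def2-SVP in the gas phase. The blind forecast of 21.0 kcal/mol for the barrier in free energy (low modes after Grimme, 1 atm) above the separated molecules at B3LYP-D3(BJ)/def2-TZVP//B3LYP-D3(BJ)/def2-SVP in the gas phase came out 5.9 kcal/mol too high.

What does it cost to bend the two partners into shape? The electronic distortion energy of partner A at B3LYP-D3(BJ)/def2-SVP in the gas phase, 8.9 kcal/mol, is larger than that of partner B, 4.7 kcal/mol. Opposite that cost stands an electronic interaction energy of -15.7 kcal/mol between the two distorted partners at the transition state at B3LYP-D3(BJ)/def2-SVP in the gas phase. Which pairing of frontier orbitals lies closer? The gap from the HOMO of partner B to the LUMO of partner A at B3LYP-D3(BJ)/def2-SVP, 4.7 eV, is larger than the gap from the HOMO of partner A to the LUMO of partner B at B3LYP-D3(BJ)/def2-SVP, 4.2 eV. The whole step, from the separate molecules to the product, comes out as a -86.3 kcal/mol reaction energy in free energy (low modes after Grimme, 1 atm) between the separate, relaxed molecules of the two sides at B3LYP-D3(BJ)/def2-TZVP//B3LYP-D3(BJ)/def2-SVP in the gas phase.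

Next, look at the geometry of the saddle point. It carries a single imaginary frequency of 313i cm-1, and the path has a single stage. Take N2-C8 now: the optimised structure has an N2-C8 distance of 2.21 Å at the transition state. The forecast of 2.15 Å for N2-C8 came out 0.06 Å too short, which counts as a hit. And the other new bond? There you find a C5-C6 distance of 2.52 Å. The forecast of 2.40 Å for C5-C6 came out 0.12 Å too short, which counts as a hit. For comparison, the product has a C5-C6 distance of 1.45 Å at the product end of the path and an N2-C8 distance of 1.35 Å.

Lengths are one ruler, and bond orders are another. By bond order is meant the Wiberg bond order in the IAO basis, at B3LYP-D3(BJ)/def2-SVP. At the transition state you read C5-C6 with a bond order of 0.15 at the transition state and N2-C8 with a bond order of 0.26, and beside them stand C5-N1 with a bond order of 2.10 and C6-C8 with a bond order of 2.57. What does that mean as progress? C5-C6 has covered 12% of the way to its product bond order, and N2-C8 has covered 18% of the way to its product bond order. On average the two forming bonds stand at 15% of their change in bond order, and the calculation gives a synchronicity of 0.78 at the transition state.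

So where on the path does the saddle point stand? The blind forecast that the transition state would be early holds: the saddle point is early.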